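The reactant is a formamidine whose amino nitrogen carries a methyl group and a carbon bearing an amino group and a methyl group; the products are an enamine and the formamidine with an N-H bond.

`C/[N:5]=[CH:7]/[N:1](C)[CH:9](N)[CH3:3]>>N[CH:9]=[CH2:3].C[NH:5]/[CH:7]=[N:1]/C`

As drawn, N5-H3 forms, while C3-H3 and C9-N1 break, and the reacting atoms form a ring of six atoms at the transition state. In the calculation, where the path ends, the product molecules lie side by side in one complex.

The IAO charges on the named atoms, at B3LYP-D3(BJ)/def2-SVP, in e, each at the reactant end of the path, at the transition state and at the product end: H3 0.14, 0.21, 0.27; C3 -0.39, -0.46, -0.40; C9 0.12, 0.13, -0.01; N1 -0.19, -0.38, -0.37; C7 0.11, 0.12, 0.13; N5 -0.37, -0.35, -0.31. N1 is the formamidine nitrogen that bears a methyl group and is joined to the aminoethyl carbon C9 on one side and to the central carbon C7 on the other; among the named atoms N1 has become more negative by 0.19 e on the way to the transition state, more than any other. About half of the shift in charge on the named atoms is done by the transition state.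

Bond by bond, the Wiberg order (IAO basis, at B3LYP-D3(BJ)/def2-SVP) at the reactant end of the path, the transition state, the product end: N5-H3 0.00, 0.36, 0.83; C3-H3 0.95, 0.53, 0.01; C9-N1 0.91, 0.26, 0.00; C9-C3 1.00, 1.27, 1.84; N1-C7 1.22, 1.51, 1.72; C7-N5 1.74, 1.44, 1.25. C9-N1 links the aminoethyl carbon to the formamidine, and N5-H3 joins the imine nitrogen, which bears the other methyl group, to a hydrogen of the methyl group next to C9; of the bonds that form or break, C9-N1, which breaks, has come furthest at the transition state, 72% of its change in bond order, and N5-H3, which forms, least, 43%. The synchronicity at the transition state is 0.83: it is counted only over the bonds that form or break (N5-H3, C3-H3 and C9-N1), not over those that only change their order, and 1 would mean that all of them have gone through the same share of their change in bond order. The Wiberg orders of an atom's own changing bonds, summed at the reactant end of the path, then at the transition state, then at the product end: N1 (C9-N1 and N1-C7): 2.13, 1.77, 1.72, with a value at the transition state that is neither its lowest nor its highest by as much as 0.10.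

For this transfer of H3 with release of the enamine, the computed path has a barrier in electronic energy above the minimum at the reactant end of the path at ωB97M-V/def2-TZVP//B3LYP-D3(BJ)/def2-SVP in the gas phase that comes to 50.4 kcal/mol.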